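`Cc1ccccc1[C:7](CCn1ccnc1)=[O:6].[IrH+:5]1<-2<-3<-4<-5(<-[NH2:1]CC[N:3]1S(=O)(=O)c1ccc(cc1)C)<-[cH-]1[cH]2[cH]5[cH]3[cH]41`

Begin with what stays put: the methylphenyl ring on C7, the imidazole ring at the end of the chain on C7 and the sulfonyl group on N3 all cross this step untouched. Here is the step, a ketone meeting an iridium hydride: `Cc1ccccc1[C:7](CCn1ccnc1)=[O:6].[IrH+:5]1<-2<-3<-4<-5(<-[NH2:1]CC[N:3]1S(=O)(=O)c1ccc(cc1)C)<-[cH-]1[cH]2[cH]5[cH]3[cH]41>>Cc1ccccc1[C@@H:7](CCn1ccnc1)[OH:6].[Ir+:5]1<-2<-3<-4<-5([N:3](CC[NH:1]1)S(=O)(=O)c1ccc(C)cc1)<-[cH]1[cH]2[cH]5[cH]4[cH-]31`

What happens here is the reduction of a carbonyl group by an iridium hydride and the amine bound beside it. What sits on the metal? In the starting complex Ir5 holds cyclopentadienyl and a tosylated ethylenediamine. OrbMol v2 (a neural network potential) gave both geometries and energies. What of the charge? The whole is neutral, as the charges drawn on the metal and on its ring cancel. This is a single step of the cycle, from a complex taken as already formed. Now read the changes off the drawing. As drawn, C7-H5 and O6-H1 form while Ir5-H5 and N1-H1 break. At the start and at the end the two drawn molecules form a single complex.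

The forecaster saw the structures, the type of step, the method and a remark on the start, and no number. The forecaster reasoned that the bare cyclopentadienyl ring and the electron-withdrawing sulfonyl group on N3 left the metal poor in electron density, so H5 seemed only moderately hydridic, while the fairly acidic H1 on N1 looked ready to pass to O6. It pictured one concerted but asynchronous motion, with H5 reaching C7 well ahead of H1 reaching O6. The ortho methyl group, it thought, turned the aryl ring out of conjugation with the carbonyl and made C7 a little more electrophilic, at the price of some crowding. An attractive contact between that aryl ring and the ring ligand seemed to help the saddle point, but part of this contact and the hydrogen bond from N1-H1 to O6 already stabilised the start, and the barrier from there looked modest. For the product it weighed the new alcohol against the loss of the hydride, and judged that donation from nitrogen to metal and the alcohol's hydrogen bond to N1 nearly balanced the account, leaving the step slightly uphill. From a slightly uphill step the forecaster expected a central or somewhat late saddle point, with Ir5-H5 stretched only modestly.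

Where does the hydride stand in the calculation? At the saddle point the hydride lies nearer to carbon than to the metal but still bridges both, and the proton is on the move. Ir5-H5 moves from 1.57 Å at the start to 1.86 Å at the saddle; the guess for Ir5-H5 at the saddle, 1.73 Å, turned out 0.13 Å too short. C7-H5 passes from 1.26 Å at the saddle point to 1.10 Å at the end; the guess for C7-H5 in the transition state, 1.55 Å, ended up 0.29 Å too long. And the proton? N1-H1 moves from 1.02 Å at the start to 1.21 Å at the saddle, and the angle N1-H1-O6 measures 166° in the transition structure. The saddle-point length of O6-H1 is left out, as the method fixes it less well. At the end O6-H1 comes to 0.97 Å. O6-C7 moves from 1.22 Å at the start to 1.33 Å at the saddle point and to 1.42 Å at the end. What of the nitrogens on the metal? Ir5-N1 is 2.13 Å at the start, 2.07 Å at the saddle and 1.94 Å at the end, and Ir5-N3 is 2.11 Å at the start, 2.06 Å at the transition state and 2.00 Å at the end. The aromatic ring on C7 faces the ring ligand of Ir5, and the opposite arrangement was not computed.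

And the energies? OrbMol v2 aims to copy ωB97M-V/def2-TZVPD, and a small network taught at that level on similar steps corrected the electronic energies. The electronic energies include no zero-point energy, while a hydrogen moves in this step. The measure is gas-phase electronic energy, from the starting form. This step carries an activation barrier of 25.2 kcal/mol. Just one starting conformer and arrangement of the partners was followed. On the barrier the forecaster said 11.0 kcal/mol, which is 14.2 kcal/mol too low. Counted from the start, the final form is 6.0 kcal/mol higher, which gives a barrier that comes to 19.2 kcal/mol for the way back. The guess of 3.0 kcal/mol for the end minus the start turned out 3.0 kcal/mol too low.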